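The ring in which the bonds change has five atoms at the saddle point of the step `C[C:9]#[C:8][CH2:5][O:1][S@@:3](=O)c1cc(F)cc(F)c1>>C[C:9](=[C:8]=[CH2:5])[S:3](=O)(c1cc(F)cc(F)c1)=[O:1]`. Going round it, the reacting atoms are S3, O1, C5, C8 and C9.

What do the drawn structures show? In the reactant, a chain runs from the methyl group on C9 through the triple bond C9-C8 to C5, and on through O1 to S3, which also bears a doubly bonded oxygen and the difluorophenyl group. Across the arrow, C9-S3 forms and C5-O1 breaks. C8-C5 rises to a double bond, O1-S3 rises to a double bond, and the triple bond C9-C8 is drawn double in the product. The step drawn here, read from left to right, is a [2,3] rearrangement of a propargyl sulfinate to an allenyl sulfone.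

Where do the structures of the calculation come from? The saddle point and the minima on both sides were optimised at B3LYP-D3(BJ)/def2-SVP in the gas phase, and every other level here is a single point on those structures.

How high is the barrier at the level of the optimisation? The setting, unless another is named: electronic energy, B3LYP-D3(BJ)/def2-SVP, the gas phase, with a barrier measured from the reactant at its lowest located minimum. There the calculation finds a barrier of 33.7 kcal/mol at B3LYP-D3(BJ)/def2-SVP in the gas phase, in electronic energy, above the reactant at its lowest located minimum.

What do the single points give, taking one basis set after another and then one functional after another? The first of them comes to a barrier of 34.0 kcal/mol at B3LYP/6-31G(d)//B3LYP-D3(BJ)/def2-SVP in the gas phase, in electronic energy, above the reactant at its lowest located minimum. Next stands a barrier of 37.0 kcal/mol at B3LYP/def2-SVP//B3LYP-D3(BJ)/def2-SVP in the gas phase, in electronic energy, above the reactant at its lowest located minimum. The series goes on with a barrier of 27.4 kcal/mol at B3LYP-D3(BJ)/def2-TZVP//B3LYP-D3(BJ)/def2-SVP in the gas phase, in electronic energy, above the reactant at its lowest located minimum. Another functional yields a barrier of 34.0 kcal/mol at PBE0-D3(BJ)/def2-SVP//B3LYP-D3(BJ)/def2-SVP in the gas phase, in electronic energy, above the reactant at its lowest located minimum. The list closes with a barrier of 39.2 kcal/mol at ωB97X-D/def2-SVP//B3LYP-D3(BJ)/def2-SVP in the gas phase, in electronic energy, above the reactant at its lowest located minimum.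

Where does the product stand against the reactant? The level of the optimisation gives a reaction energy of -0.2 kcal/mol at B3LYP-D3(BJ)/def2-SVP in the gas phase, in electronic energy, between the reactant and the product, each at its lowest located minimum. The single points follow in the same order, opening with a reaction energy of -0.6 kcal/mol at B3LYP/6-31G(d)//B3LYP-D3(BJ)/def2-SVP in the gas phase, in electronic energy, between the reactant and the product, each at its lowest located minimum. Next stands a reaction energy of 3.9 kcal/mol at B3LYP/def2-SVP//B3LYP-D3(BJ)/def2-SVP in the gas phase, in electronic energy, between the reactant and the product, each at its lowest located minimum. The series goes on with a reaction energy of -13.4 kcal/mol at B3LYP-D3(BJ)/def2-TZVP//B3LYP-D3(BJ)/def2-SVP in the gas phase, in electronic energy, between the reactant and the product, each at its lowest located minimum. Another functional yields a reaction energy of -3.5 kcal/mol at PBE0-D3(BJ)/def2-SVP//B3LYP-D3(BJ)/def2-SVP in the gas phase, in electronic energy, between the reactant and the product, each at its lowest located minimum. The list closes with a reaction energy of -0.9 kcal/mol at ωB97X-D/def2-SVP//B3LYP-D3(BJ)/def2-SVP in the gas phase, in electronic energy, between the reactant and the product, each at its lowest located minimum.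

How far does each barrier lie from the one at the level of the optimisation? Take the levels once more in their order. From B3LYP-D3(BJ)/def2-SVP to B3LYP/6-31G(d)//B3LYP-D3(BJ)/def2-SVP the barrier, counted from the reactant at its lowest located minimum, moves by 0.3 kcal/mol: the two values count as about the same; both barriers are in electronic energy in the gas phase. What does the dispersion term contribute? At B3LYP-D3(BJ)/def2-SVP, in electronic energy, the D3(BJ) dispersion term lowers the barrier, counted from the reactant at its lowest located minimum, by 3.3 kcal/mol. And the step to the next basis set? From B3LYP-D3(BJ)/def2-SVP to B3LYP-D3(BJ)/def2-TZVP//B3LYP-D3(BJ)/def2-SVP the barrier, counted from the reactant at its lowest located minimum, falls by 6.3 kcal/mol; both barriers are in electronic energy in the gas phase. Now the two remaining functionals. From B3LYP-D3(BJ)/def2-SVP to PBE0-D3(BJ)/def2-SVP//B3LYP-D3(BJ)/def2-SVP the barrier, counted from the reactant at its lowest located minimum, moves by 0.3 kcal/mol: the two values count as about the same; both barriers are in electronic energy in the gas phase. From B3LYP-D3(BJ)/def2-SVP to ωB97X-D/def2-SVP//B3LYP-D3(BJ)/def2-SVP the barrier, counted from the reactant at its lowest located minimum, rises by 5.5 kcal/mol; both barriers are in electronic energy in the gas phase.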